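`c1ccc([N-:2][N+:8]#[CH:9])cc1.CO[C:4]#[CH:6]`

Which number is "the barrier" of this step, when several can be quoted?

Let us begin with the structures. A phenyl group sits on N2 of `[CH:9]#[N+:8][N-:2]c1ccccc1`, and N2 is bonded to N8, which carries the terminal carbon C9 with its one hydrogen. A methoxy group sits on C4 of `[CH:6]#[C:4]OC`, and C6 at the other end of the triple bond bears a hydrogen. The whole step is drawn as `c1ccc([N-:2][N+:8]#[CH:9])cc1.CO[C:4]#[CH:6]>>CO[c:4]1[cH:9][n:8][n:2](-c2ccccc2)[cH:6]1`. Two bonds form, C9-C4 and N2-C6, and the product has a five-membered ring with the phenyl group on N2 and the methoxy group on C4.

The step drawn here, read from left to right, is a 1,3-dipolar cycloaddition of a nitrile imine to an alkyne.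

The forecaster reasoned that the methoxy group would make C6 the nucleophilic end of the alkyne and C4 the electrophilic end. It reasoned that C9 would be the electrophilic end of the dipole and N2 the nucleophilic one. It judged the pairing of C6 with N2 and of C4 with C9 to be the poorer orbital match. The forecaster expected a barrier above that of a well-matched pairing. It reasoned that a reactive dipole with a low distortion cost should pull the barrier back down. For the reaction energy it reasoned that a triple bond and a high-energy dipole would give way to two sigma bonds and an aromatic five-membered ring. It concluded that the step should be strongly downhill.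

The setting, unless another is named: electronic energy, ωB97M-V/def2-TZVP//B3LYP-D3(BJ)/def2-SVP, the gas phase, with a barrier measured from the separated molecules.

The calculation finds an 8.9 kcal/mol barrier at ωB97M-V/def2-TZVP//B3LYP-D3(BJ)/def2-SVP in the gas phase, in electronic energy, above the separated molecules. For the barrier itself, the blind forecast of 14.0 kcal/mol for the barrier in electronic energy above the separated molecules at ωB97M-V/def2-TZVP//B3LYP-D3(BJ)/def2-SVP in the gas phase lies 5.1 kcal/mol over the calculated value.

Now we go from one kind of energy to the next. Zero-point energy comes in with a 9.3 kcal/mol barrier at ωB97M-V/def2-TZVP//B3LYP-D3(BJ)/def2-SVP in the gas phase, in electronic energy with zero-point energy, above the separated molecules. Enthalpy brings a 9.2 kcal/mol barrier at ωB97M-V/def2-TZVP//B3LYP-D3(BJ)/def2-SVP in the gas phase, in enthalpy, above the separated molecules.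

The free energy of activation is the free energy of the saddle point minus that of the starting molecules, the quantity that sets the rate constant of the step.

Free energy then brings a 20.5 kcal/mol barrier at ωB97M-V/def2-TZVP//B3LYP-D3(BJ)/def2-SVP in the gas phase, in free energy (harmonic, 1 atm), above the separated molecules. Treating the low modes after Grimme gives a 21.7 kcal/mol barrier at ωB97M-V/def2-TZVP//B3LYP-D3(BJ)/def2-SVP in the gas phase, in free energy (low modes after Grimme, 1 atm), above the separated molecules. Changing the standard state gives an 18.6 kcal/mol barrier at ωB97M-V/def2-TZVP//B3LYP-D3(BJ)/def2-SVP in the gas phase, in free energy (harmonic, 1 M), above the separated molecules. The low modes after Grimme in that same standard state give a 19.8 kcal/mol barrier at ωB97M-V/def2-TZVP//B3LYP-D3(BJ)/def2-SVP in the gas phase, in free energy (low modes after Grimme, 1 M), above the separated molecules.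

And where does the step lead? The path ends with a -111.0 kcal/mol reaction energy at ωB97M-V/def2-TZVP//B3LYP-D3(BJ)/def2-SVP in the gas phase, in electronic energy, between the minima at the two ends of the path. One also finds a -107.4 kcal/mol reaction energy at B3LYP-D3(BJ)/def2-SVP in the gas phase, in electronic energy, between the minima at the two ends of the path. A last computed value is a -114.2 kcal/mol reaction energy at ωB97M-V/def2-TZVP//B3LYP-D3(BJ)/def2-SVP in the gas phase, in electronic energy, between the separate, relaxed molecules of the two sides. The blind forecast of -82.0 kcal/mol for the reaction energy in electronic energy between the separate, relaxed molecules of the two sides at ωB97M-V/def2-TZVP//B3LYP-D3(BJ)/def2-SVP in the gas phase lies 32.2 kcal/mol over the calculated value.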